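The bonds to be made and broken are named by the labels of the reaction as drawn, `[CH:5]#[N+:7][NH-:3].CC(C)(C)/[CH:8]=[CH:2]/[N+](=O)[O-]>>CC(C)(C)[C@@H:8]1[NH:3][N:7]=[CH:5][C@H:2]1[N+](=O)[O-]`. As drawn, from left to right, this step is a 1,3-dipolar cycloaddition of a nitrile imine to an alkene. One molecule is a chain of three heavy atoms: C5, which carries one hydrogen, is triple-bonded to N7, and N7 is singly bonded to N3, which also carries one hydrogen. The formal positive charge stands on N7 and the formal negative charge on N3, so the molecule is neutral overall. The other molecule has a double bond between C8 and C2. C8 carries a tert-butyl group and one hydrogen, while C2 carries a nitro group and one hydrogen, and the two groups are drawn trans across the double bond. Two bonds form, and the drawn structures show none that breaks. The chain ends C5 and N3 are the atoms that meet the alkene carbons: C5-C2 is a new bond, and N3-C8 is a new bond. C5-N7 drops from a triple to a double bond. C2-C8 drops to a single bond. N7-N3 is drawn as a single bond on both sides. The tert-butyl and nitro groups keep their own bonds as drawn. The product holds a new five-membered ring with no formal charge on N7 or N3: C8 bears the tert-butyl group, C2 the nitro group, and C8 and C2 each keep one hydrogen and are drawn with a defined configuration. Gas phase, electronic energies, barriers from the complex of the two partners; the geometries come from B3LYP-D3(BJ)/def2-SVP. From the separated molecules this step's barrier at M06-2X/def2-TZVP reads 4.2 kcal/mol; they first bind to a complex 6.9 kcal/mol below them, and from that complex the barriers here are counted. -1.0 kcal/mol: by so much this step's barrier moves from M06-2X/def2-TZVP, 11.1 kcal/mol, to ωB97M-V/def2-TZVP, 10.1 kcal/mol. Among the 285 steps of its class computed alike the median move is -1.0 kcal/mol; between -1.4 kcal/mol and -0.5 kcal/mol lie eight of ten: this step lies inside that span. For a next step of this class computed alike: add the class's median to the barrier at M06-2X/def2-TZVP and allow for 0.5 kcal/mol: in eight of ten or more of these steps the sum lay that near the barrier at ωB97M-V/def2-TZVP. On this step itself 11.1 kcal/mol with the median added gives 10.1 kcal/mol, 0.0 kcal/mol from the 10.1 kcal/mol at ωB97M-V/def2-TZVP: within that allowance; taken as it is, the barrier at M06-2X/def2-TZVP misses that at ωB97M-V/def2-TZVP by 1.0 kcal/mol; this step is one of the 285 steps counted.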